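The forecaster could see the two drawn structures, `C=[C:2]=[C:9](C)[C:7](=[O:1])[NH:8]C` and `C=[C:2]([C:9](C)=[C:7]=[O:1])[NH:8]C`, the list of bonds that change, and the level and medium of the question. It could see no geometry of the saddle point, no bond order and no energy. What the structures show is a shift of the methylamino group. N8 is attached to the carbonyl carbon C7 in the reactant and to the central allene carbon C2 in the product. N8-C2 forms and N8-C7 breaks. C9, which carries a methyl group, lies between C2 and C7, so the reacting atoms N8, C2, C9 and C7 make up a ring of four atoms at the transition state. The product holds a ketene unit at C9, C7 and O1.

The forecaster reasoned that a four-membered arrangement of this kind should be costly. It thought that the loss of the amide's delocalisation would add to the cost. The forecaster argued that the central allene carbon should accept the nitrogen lone pair readily, and that the tightening of the carbon-oxygen bond toward the ketene should give some relief. The barrier was therefore expected to come out somewhat below what such a migration would otherwise demand. On the energetics, the forecaster judged the ketene joined to an enamine to be a poorer arrangement than the amide, so that the step should cost energy. The forecaster inferred that the transition state should look like the product. The new bond from nitrogen to C2 was expected to be the shorter of the two, and the bond from nitrogen to C7 was expected to be stretched beyond its amide length.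

The geometry of the saddle point comes before any energy. For the forming bond the calculation gives N8-C2 at 1.96 Å at the transition state, against N8-C2 at 1.41 Å at the product end of the path; the blind forecast of 1.80 Å for N8-C2 at the transition state was 0.16 Å too short. For the breaking bond the calculation gives N8-C7 at 1.37 Å at the reactant end of the path and N8-C7 at 1.51 Å at the transition state; the forecast of 1.95 Å for N8-C7 was 0.44 Å too long. Set side by side, N8-C7 at the transition state, 1.51 Å, is shorter than N8-C2, 1.96 Å.

How far the electronic reorganisation has gone is a separate question, and it needs a definition: by bond order is meant the Wiberg bond order in the IAO basis, by charge the IAO charge, at B3LYP-D3(BJ)/def2-SVP. The calculation finds that N8-C2 stands at 41% of its change in bond order at the transition state and that N8-C7 stands at 29% of its change in bond order. As a summary measure, on average the two forming and breaking bonds stand at 35% of their change in bond order. On the position of the saddle point along the path: the blind forecast that the transition state would be late does not hold: this is an early transition state.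

The energies need their convention as well: energies are given in electronic energy at ωB97M-V/def2-TZVP//B3LYP-D3(BJ)/def2-SVP in the gas phase, unless something else is named, and a barrier is counted from the minimum at the reactant end of the path. Between the two minima the calculation gives a 5.2 kcal/mol reaction energy in electronic energy between the minima at the two ends of the path at ωB97M-V/def2-TZVP//B3LYP-D3(BJ)/def2-SVP in the gas phase. Two other functionals on the same structures give a sense of the spread of the model. One yields a barrier of 37.5 kcal/mol in electronic energy above the minimum at the reactant end of the path at B3LYP-D3(BJ)/def2-SVP in the gas phase. The other yields a barrier of 40.7 kcal/mol in electronic energy above the minimum at the reactant end of the path at M06-2X/def2-TZVP//B3LYP-D3(BJ)/def2-SVP in the gas phase. The reference treatment gives a barrier of 39.0 kcal/mol in electronic energy above the minimum at the reactant end of the path at ωB97M-V/def2-TZVP//B3LYP-D3(BJ)/def2-SVP in the gas phase. On the height of the climb: the blind forecast of 38.0 kcal/mol for the barrier in electronic energy above the minimum at the reactant end of the path at ωB97M-V/def2-TZVP//B3LYP-D3(BJ)/def2-SVP in the gas phase was 1.0 kcal/mol too low, which counts as a hit.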